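In `CC[S@@:3](=O)C1CCC1.C[C:8](=[O:6])[O:9][OH:5]>>CC[S@@:3](=O)(C1CCC1)=[O:5].C[C:8]([OH:6])=[O:9]`, S3-O5 and H5-O6 have to be made, and O5-H5 and O5-O9 have to be broken. As drawn, from left to right, this step is an oxidation of a sulfoxide to a sulfone by a peracid. The barrier is computed for the neutral sulfoxide and the neutral peracid in the gas phase, so it gives no rate, and this step alone does not show how a sulfoxide compares with its sulfide. The sulfoxide `CC[S@@:3](=O)C1CCC1` has S3 as its reacting atom, drawn with a defined configuration. S3 bears an ethyl group, a cyclobutyl group, whose ring has four carbon atoms, and one oxygen atom drawn with a double bond. The peracid `C[C:8](=[O:6])[O:9][OH:5]` is a chain that runs from the methyl carbon through C8, O9 and O5 to H5, with O6 joined to C8 by a double bond. O9 and O5 are the two oxygen atoms of the peroxide link, and O5 is its terminal atom, bearing H5, the one hydrogen on oxygen in the peracid. O6 starts with no hydrogen. C8-O6 drops to a single bond, and O9-C8 rises to a double bond. O5 keeps neither of its bonds from the peracid, and its one partner in the product is S3. The sulfone `CC[S:3](=O)(=[O:5])C1CCC1` has S3-O5 as its new bond, and S3 now bears two doubly bonded oxygen atoms beside its two carbon substituents. The carboxylic acid `C[C:8](=[O:9])[OH:6]` has the former H5 on O6, with O9 as its carbonyl oxygen. One level throughout, B3LYP-D3(BJ)/def2-SVP, geometries and harmonic frequencies included; 298.15 K, ideal gases at 1 atm each; in this class two molecules meet at the saddle point; each barrier is taken from the separated molecules. The Gibbs free energy of activation is the electronic barrier plus the changes in zero-point energy and thermal enthalpy, plus the entropy term, which is minus the temperature times the change in entropy. In free energy the barrier of this step reads 17.4 kcal/mol, in electronic energy 5.7 kcal/mol: they differ by the correction, +11.7 kcal/mol. The entropy term alone comes to +11.6 kcal/mol: at the saddle point two molecules move as one unit, and free motion has turned into vibration. +11.0 kcal/mol is the median correction over 53 of the class's steps, and +10.4 kcal/mol to +11.7 kcal/mol holds four in five of them; the step told here lies at the upper end of that range. On a further step of the class add 11.0 kcal/mol to the electronic barrier and keep a margin of 0.7 kcal/mol: that held in at least four of five counted steps. Here: 16.7 kcal/mol by the sum, 17.4 kcal/mol by the calculation: 0.7 kcal/mol apart, inside the margin.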